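`COC(OC)[C:1]1=[CH:4][CH:5]=[CH:3][C:9](C)(C)[S:2]1>>COC(OC)[C:1](/[CH:4]=[CH:5]\[CH:3]=[C:9](C)C)=[S:2]`

`CCO[C:1]1=[CH:4][CH:5]=[CH:3][C:9](C)(C)[S:2]1>>CCO[C:1](/[CH:4]=[CH:5]\[CH:3]=[C:9](C)C)=[S:2]`

Read from left to right, both reactions drawn here are of one class: each is a six-electron ring opening of a 2H-thiopyran, in which the bond from sulfur to the saturated ring carbon breaks, to an open-chain thiocarbonyl compound with a cis middle double bond.

The single change between the two structures is the group on C1: the dimethoxymethyl member carries a dimethoxymethyl group there, joined through its central carbon, which bears two methoxy groups and one hydrogen, and the ethoxy member carries an ethoxy group, joined through its oxygen. Each reactant is a six-membered ring of one sulfur atom and five carbon atoms. Going round it, S2 is bonded to C1, C1 to C4 by a double bond, C4 to C5 by a single bond, C5 to C3 by a double bond, C3 to C9 by a single bond, and C9 to S2. C9 is the saturated ring carbon and bears two methyl groups. In both members the one bond that breaks is S2-C9, and no bond forms. S2-C1 rises to a double bond, C4-C1 drops to a single bond, C5-C4 rises to a double bond, C3-C5 drops to a single bond, and C9-C3 rises to a double bond. The changed group sits on C1, the ring neighbour of S2, directly next to an atom of the breaking bond. Each product is an open chain: C1 is a thiocarbonyl carbon bearing the changed group, S2 is its terminal sulfur, and C9 is the chain end with its two methyl groups.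

The level and the medium stay the same throughout: B3LYP-D3(BJ)/def2-SVP, in the gas phase; one set of geometries, from B3LYP-D3(BJ)/def2-SVP, serves both kinds of energy, and the harmonic frequencies come from there too; at 1.0 kcal/mol or less a gap counts as too close to call; the two barriers have the same kind of zero: the reactant at its lowest located minimum; the free energies are for 298.15 K, each molecule taken as an ideal gas at 1 atm.

The barriers in electronic energy are 24.6 kcal/mol for the dimethoxymethyl member and 16.4 kcal/mol for the ethoxy member; the ethoxy member's is the lower by 8.2 kcal/mol.

In free energy one finds a barrier of 22.6 kcal/mol for the dimethoxymethyl member and of 15.3 kcal/mol for the ethoxy member: the ethoxy member has the lower barrier, by 7.3 kcal/mol.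

From electronic energy to free energy the dimethoxymethyl member's barrier moves by -2.0 kcal/mol and the ethoxy member's by -1.1 kcal/mol; with its sign, as the ethoxy member's barrier less the dimethoxymethyl member's, the gap reads -8.2 kcal/mol and then -7.3 kcal/mol: a move of 0.9 kcal/mol.

Taking the counted pairs of the class together, 263 pairs of 242 reactions, a single barrier moves by a median of 1.6 kcal/mol, the gap of a pair by a median of 0.2 kcal/mol, signs left aside; eight of ten gaps stay within 0.7 kcal/mol; the order that is called in electronic energy, in 160 pairs, stands in free energy in 150, is turned round in none and is too close to call in 10; this pair is one of those counted.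

When a further pair of the class is taken up, the gap in electronic energy stands for the gap in free energy, give or take 0.7 kcal/mol in eight cases of ten; a barrier by itself moves by 1.6 kcal/mol in the median, at least twice as far as a gap (0.2 kcal/mol); these numbers are on the change of the kind of energy alone, not on how true the harmonic treatment is.

For this pair the gap's move is 0.9 kcal/mol: beyond the 0.7 kcal/mol that covers eight cases of ten; the order of the two holds, with the ethoxy member the lower in electronic energy as in free energy.

How often such an estimate holds was counted on some computed cases of the class; for further cases it may hold less often.

Outside that comparison, on the same geometries, the more reliable ωB97M-V/def2-TZVP gives electronic barriers of 32.8 kcal/mol for the dimethoxymethyl member and 25.4 kcal/mol for the ethoxy member.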